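I start with what the forecaster could see. It had the two drawn structures, the list of bonds that change, the method and the medium. It had no energy, no distance and no bond order from any calculation.

Let me read the same drawings. The reactant is `C[C:3]([C:2](=[O:8])[OH:6])=[C:4](N)N`. C3 carries a methyl group, the acid carbon C2 and the carbon C4. C2 holds the carbonyl oxygen O8 and the hydroxyl oxygen O6. C4 holds two amino groups. The product is `C[C:3](=[C:2]=[O:8])[C:4](N)(N)[OH:6]`. There O6 sits on C4, beside the two amino groups. So the hydroxyl group moves across the three-carbon chain. C4-O6 forms. C2-O6 breaks. C4-C3 drops to a single bond. C2-C3 rises to a double bond. The four atoms C2, C3, C4 and O6 make the ring of the transition state.

Now the forecaster's line of thought. The forecaster pictured O6 bridging C2 and C4 in a four-centre shift. It reasoned that such a shift should be costly because the migrating oxygen would overlap poorly with both ends. The forecaster argued that the two amino groups would stabilise positive character growing on C4. It thought that C2 would be relieved as its bond to O8 tightened. The forecaster therefore expected both partial bonds to be long and ionic in character. It reasoned that this charge separation should bring the cost down, but that the gas-phase ion pair and the bridging geometry would keep the relief limited. The forecaster judged the product the poorer arrangement, so it expected a late transition state. From that it expected the forming bond to be the shorter of the two partial bonds.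

I go to the geometry now. How long are the two partial bonds? I fix the end points for scale. The calculation gives a C2-O6 distance of 1.38 Å at the reactant end of the path. For the new bond it gives a C4-O6 distance of 1.45 Å at the product end of the path. At the saddle point itself, C4-O6 at the transition state, 1.82 Å, and C2-O6, 1.81 Å, are about the same.

Next, how much bonding is left in each? A note on definitions: the charges are IAO charges and the bond orders are of Wiberg's kind, in the IAO basis, at B3LYP-D3(BJ)/def2-SVP. The calculation gives C4-O6 with a bond order of 0.46 at the transition state and C2-O6 with a bond order of 0.43. In the carbon frame it gives C4-C3 with a bond order of 0.99 and C2-C3 with a bond order of 1.52. The carbonyl bond appears as C2-O8 with a bond order of 1.85. As a measure of position, on average the two forming and breaking bonds stand at 54% of their change in bond order. On the course of the path, the path runs in one stage.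

What about the ionic picture? I look at the charges. For the oxygen the calculation gives O6 with a charge of -0.51 e at the reactant end of the path and O6 with a charge of -0.58 e at the transition state. For the receiving carbon it gives C4 with a charge of 0.27 e at the reactant end of the path and C4 with a charge of 0.40 e at the transition state. For the acid carbon it gives C2 with a charge of 0.49 e at the reactant end of the path and C2 with a charge of 0.42 e at the transition state.

Now the energy. The convention comes in here: what follows is electronic energy at M06-2X/def2-TZVP on geometries from B3LYP-D3(BJ)/def2-SVP in the gas phase wherever nothing else is named, with each barrier counted from the minimum at the reactant end of the path. The calculation gives a 55.8 kcal/mol barrier in electronic energy above the minimum at the reactant end of the path at M06-2X/def2-TZVP//B3LYP-D3(BJ)/def2-SVP in the gas phase. For the whole step it gives a reaction energy of 34.9 kcal/mol in electronic energy between the minima at the two ends of the path at M06-2X/def2-TZVP//B3LYP-D3(BJ)/def2-SVP in the gas phase.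

I take the guesses one at a time. On the new bond to oxygen: the blind forecast of 1.90 Å for C4-O6 at the transition state came out 0.08 Å too long, which counts as a hit. On the bond that is given up: the forecast of 2.02 Å for C2-O6 came out 0.21 Å too long. On the place of the saddle point: the blind forecast that the transition state would be late does not hold: the saddle point is central. On the climb: the blind forecast of 46.0 kcal/mol for the barrier in electronic energy above the minimum at the reactant end of the path at M06-2X/def2-TZVP//B3LYP-D3(BJ)/def2-SVP in the gas phase came out 9.8 kcal/mol too low.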